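On seeing the structures, the forecaster thought at once of the methylthio group on one molecule and the formyl group on the other. Here is the step as drawn: `CS/[CH:9]=[CH:6]/[CH:4]=[CH2:2].CO/[CH:8]=[CH:7]/C=O>>CO[C@H:8]1[CH2:2][CH:4]=[CH:6][C@H:9](SC)[C@@H:7]1C=O`. The step drawn here, read from left to right, is a Diels-Alder reaction. Partner A is `[CH2:2]=[CH:4]/[CH:6]=[CH:9]/SC`, which bears C2, C4, C6 and C9, and partner B is `CO/[CH:8]=[CH:7]/C=O`, which bears C7 and C8.

What would those two groups do? The forecaster reasoned that the methylthio group should raise the highest occupied orbital of partner A and concentrate its coefficient at the unsubstituted end, C2. The forecaster reasoned that the formyl group should lower the lowest unoccupied orbital of partner B and put the largest coefficient on C8. It argued that the methoxy group would partly counteract the formyl group and make partner B less reactive. Now you can follow the forecast of the geometry. The forecaster expected strong polarisation to give a clearly uneven transition state. C2-C8 would join the two largest coefficients and should be the shorter bond, and C9-C7 should be the longer one. What about the height of the barrier? The forecaster judged it from a diene activated by sulfur meeting a dienophile damped by its methoxy group. It concluded that partial bond formation should place the transition state early on the path.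

Now to the calculation. The transition state here is the endo one, with the formyl group s-cis to the C8-C7 double bond and the reacting atoms in a ring of six atoms. The saddle point has a single imaginary frequency of 467i cm-1, and the path runs in one stage.

Start with the bond from the unsubstituted end of partner A: the optimised structure has C2-C8 at 1.89 Å at the transition state, against C2-C8 at 1.53 Å at the product end of the path. The blind forecast of 2.15 Å for C2-C8 at the transition state turned out 0.26 Å too long.

And the other new bond? The saddle point places C9-C7 at 2.75 Å, against C9-C7 at 1.55 Å at the product end of the path. The blind forecast of 2.55 Å for C9-C7 at the transition state turned out 0.20 Å too short.

How far have the bonds come? The charges are IAO charges and the bond orders are of Wiberg's kind, in the IAO basis, at B3LYP-D3(BJ)/def2-SVP. Between the two new bonds, the bond order of C2-C8 at the transition state, 0.57, is larger than that of C9-C7, 0.16. C2-C8 has made 58% of its change in bond order at the transition state, and C9-C7 has made 16% of its change in bond order. In the drawn product C4-C6 rises to a double bond, and C2-C4, C6-C9 and C8-C7 each drops to a single bond. The saddle point has a C4-C6 bond order of 1.38 at the transition state and a C2-C4 bond order of 1.34. Beside them stand a C6-C9 bond order of 1.50 and a C8-C7 bond order of 1.26. Put the two new bonds on one scale and you see that the two forming bonds have made 37% of their change in bond order on average. The calculation also gives a synchronicity of 0.44 at the transition state. The blind forecast that the transition state would be early holds: this is an early transition state.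

What happens to the charge between the partners? Partner A has given up 0.19 e of charge at the transition state, and partner B has taken up 0.19 e of charge at the transition state.

How high is the climb, then? Energies are given in electronic energy at M06-2X/def2-TZVP//B3LYP-D3(BJ)/def2-SVP in the gas phase and a barrier is counted from the separated molecules, unless something else is named. Across the whole step you get a -32.9 kcal/mol reaction energy in electronic energy between the separate, relaxed molecules of the two sides at M06-2X/def2-TZVP//B3LYP-D3(BJ)/def2-SVP in the gas phase. You can split a barrier into what each partner pays to change shape and what the two get back from each other. The 17.6 kcal/mol of electronic energy to distort partner A, the 18.6 kcal/mol of electronic energy to distort partner B and the electronic interaction energy of -22.7 kcal/mol between them add up to the barrier of 13.5 kcal/mol in electronic energy above the separated molecules at B3LYP-D3(BJ)/def2-SVP in the gas phase. Next comes a barrier that comes to 19.8 kcal/mol in electronic energy above the separated molecules at M06-2X/def2-TZVP//B3LYP-D3(BJ)/def2-SVP in the gas phase. The blind forecast of 15.0 kcal/mol for the barrier in electronic energy above the separated molecules at M06-2X/def2-TZVP//B3LYP-D3(BJ)/def2-SVP in the gas phase turned out 4.8 kcal/mol too low.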